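Notes to self, starting from the drawing: `CC[C:6](=[CH2:5])[CH2:1][O:9][C:2](C)=[S:7]>>CC[C:6]([CH2:5][S:7][C:2](C)=[O:9])=[CH2:1]`. C2 carries a methyl group and stands between two heteroatoms, with a double bond to S7 and a single bond to O9. O9 links on to C1, a methylene carbon. C1 is attached to C6, and C6 carries an ethyl group plus a double bond to the terminal methylene C5. On the right-hand side S7 is bonded to C5, and O9 has lost its link to C1. So S7-C5 forms and O9-C1 breaks. S7-C2 drops to a single bond, C2-O9 rises to a double bond, C1-C6 rises to a double bond and C6-C5 drops to a single bond. The methyl and ethyl groups stay on C2 and C6 throughout.

As drawn, from left to right, this step is a [3,3] rearrangement of an O-allylic thiono compound to the S-allylic thiolo compound, drawn as one step.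

The saddle point and the minima on both sides were optimised at B3LYP-D3(BJ)/def2-SVP in the gas phase. At the saddle point the reacting atoms form a ring of six atoms, in a chair shape. Every other level here is a single point on those structures. Open questions: how high is the barrier at the level of the structures, what is the reaction energy, and how far apart do these numbers stand from level to level?

For the energies, unless the sentence names something else, read every energy as electronic energy at B3LYP-D3(BJ)/def2-SVP in the gas phase and every barrier as measured from the reactant at its lowest located minimum. The step has a barrier of 29.4 kcal/mol above the reactant at its lowest located minimum, in electronic energy at B3LYP-D3(BJ)/def2-SVP in the gas phase. Its two ends are separated by a -12.7 kcal/mol reaction energy between the reactant and the product, each at its lowest located minimum, in electronic energy at B3LYP-D3(BJ)/def2-SVP in the gas phase.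

Next the basis set changes, with the structures kept. This single point assigns the step a barrier of 28.7 kcal/mol above the reactant at its lowest located minimum, in electronic energy at B3LYP-D3(BJ)/6-31G(d)//B3LYP-D3(BJ)/def2-SVP in the gas phase. For the two ends it has a -12.1 kcal/mol reaction energy between the reactant and the product, each at its lowest located minimum, in electronic energy at B3LYP-D3(BJ)/6-31G(d)//B3LYP-D3(BJ)/def2-SVP in the gas phase. What is the shift against the level of the structures? With B3LYP-D3(BJ)/def2-SVP as the reference, B3LYP-D3(BJ)/6-31G(d)//B3LYP-D3(BJ)/def2-SVP moves the barrier, counted from the reactant at its lowest located minimum, by no more than 0.7 kcal/mol, in electronic energy in the gas phase: the two values count as about the same.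

Now the functional and the basis set both change, again as a single point on the structures. Here the step has a barrier of 35.3 kcal/mol above the reactant at its lowest located minimum, in electronic energy at M06-2X/6-311+G(d,p)//B3LYP-D3(BJ)/def2-SVP in the gas phase. Its two ends are separated by a -11.3 kcal/mol reaction energy between the reactant and the product, each at its lowest located minimum, in electronic energy at M06-2X/6-311+G(d,p)//B3LYP-D3(BJ)/def2-SVP in the gas phase. And the shift for this one? With B3LYP-D3(BJ)/def2-SVP as the reference, M06-2X/6-311+G(d,p)//B3LYP-D3(BJ)/def2-SVP gives a barrier, counted from the reactant at its lowest located minimum, that is 5.9 kcal/mol higher, in electronic energy in the gas phase.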